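The bonds to be made and broken are read from the atom labels of `C[N-:5][N+:7]#[C:1]C(F)(F)F.COC[C:2]#[CH:9]>>COC[c:2]1[c:1](C(F)(F)F)[n:7][n:5](C)[cH:9]1`. As drawn, from left to right, this step is a 1,3-dipolar cycloaddition of a nitrile imine to an alkyne. Two bonds form, C1-C2 and N5-C9, and each joins an atom of one reactant to an atom of the other. The pairing as drawn is C1 with C2 and N5 with C9. No atom leaves: every atom of both reactants reappears in the product. The nitrile imine is an open chain of three heavy atoms, C1, N7 and N5. C1 is joined to N7 by a triple bond and bears the trifluoromethyl group. N7 carries the formal positive charge, and N5 carries the formal negative charge and a methyl group. The alkyne is terminal: C9 bears a hydrogen, and C2, joined to C9 by the triple bond, bears a methoxymethyl group, whose ether oxygen is separated from C2 by a methylene carbon. N7-N5 links the two nitrogen atoms in both structures. C1-N7 and C2-C9 are the two drawn triple bonds, and each appears as a double bond in a Kekulé drawing of the product. At the saddle point, the reacting atoms form a ring of five atoms. The product is a neutral pyrazole, with a new five-membered ring in which C1 keeps the trifluoromethyl group, its new neighbour C2 the methoxymethyl group, C9 its hydrogen and N5 its methyl group. Both barriers are electronic energies in the gas phase, counted from the separated molecules, on geometries from B3LYP-D3(BJ)/def2-SVP. This step's barrier is 2.4 kcal/mol at B3LYP-D3(BJ)/def2-SVP and 7.2 kcal/mol at ωB97M-V/def2-TZVP: it moves by +4.8 kcal/mol. In its class, 103 steps computed alike, the same change comes to +3.5 kcal/mol in the median and to between +2.6 kcal/mol and +4.8 kcal/mol in eight of ten: this step lies at the upper edge of that span. Add the class's median to a barrier at B3LYP-D3(BJ)/def2-SVP: in eight of ten or more of these steps the sum lay within 1.3 kcal/mol of the barrier at ωB97M-V/def2-TZVP; on a next step of the class allow for as much. Tried on this step: 5.9 kcal/mol expected, 7.2 kcal/mol found at ωB97M-V/def2-TZVP: off by 1.3 kcal/mol, inside the allowance.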